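`c1ccc(O[C@H:8]([CH2:5][CH:4]=[CH2:7])[CH:6]=[CH2:9])cc1>>c1ccc(O/[CH:8]=[CH:6]/[CH2:9][CH2:7][CH:4]=[CH2:5])cc1`

`Cc1ccc([C@@H:8]([CH2:5][CH:4]=[CH2:7])[CH:6]=[CH2:9])cc1>>Cc1ccc(/[CH:8]=[CH:6]/[CH2:9][CH2:7][CH:4]=[CH2:5])cc1`

Read from left to right, both reactions drawn here are of one class: each is a Cope rearrangement.

The phenoxy member and the 4-methylphenyl member differ at a single position, the group on C8. In the phenoxy member, C8 carries an oxygen that links it to an unsubstituted phenyl ring. In the 4-methylphenyl member, C8 is bonded directly to a ring carbon, and the methyl group stands para to that carbon. The remainder is common to both reactants: C8 also bears one hydrogen, an allyl arm in which C5 is joined to C4 and C4 is double-bonded to C7, and a vinyl arm in which C6 is double-bonded to C9. Each reactant is thus an open-chain diene, with the chain C7, C4, C5, C8, C6, C9 running from one double bond to the other. In both reactions, C7-C9 forms between the two terminal methylene carbons, and C5-C8 breaks. C4-C5 rises to a double bond, C8-C6 rises to a double bond, C7-C4 drops to a single bond, and C6-C9 drops to a single bond. The varied group therefore sits directly on an atom that loses a bond. Each product is an open-chain diene in which C8 keeps the group and carries a trans double bond to C6, and the methylene carbons C9 and C7 lead on to C4, which is double-bonded to terminal C5. The phenoxy member's product is an enol ether, and the 4-methylphenyl member's product is an aryl-substituted alkene.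

Either member's barrier starts from the reactant at its lowest located minimum; every barrier below is an electronic energy in the gas phase; the geometries come from B3LYP-D3(BJ)/def2-SVP for both levels; gaps of 1.0 kcal/mol or less are left uncalled.

At M06-2X/def2-TZVP the calculation gives 36.5 kcal/mol for the phenoxy member and 32.7 kcal/mol for the 4-methylphenyl member; the gap is 3.8 kcal/mol, and the lower barrier is the 4-methylphenyl member's.

The barriers at ωB97M-V/def2-TZVP are 39.0 kcal/mol for the phenoxy member and 35.6 kcal/mol for the 4-methylphenyl member, a gap of 3.4 kcal/mol with the 4-methylphenyl member as the lower.

The barriers move by +2.5 kcal/mol for the phenoxy member and by +2.9 kcal/mol for the 4-methylphenyl member between M06-2X/def2-TZVP and ωB97M-V/def2-TZVP; taken as the 4-methylphenyl member's barrier less the phenoxy member's, the gap is -3.8 kcal/mol at M06-2X/def2-TZVP and -3.4 kcal/mol at ωB97M-V/def2-TZVP, a move of 0.4 kcal/mol.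

With 279 pairs of 226 reactions of this class counted, a barrier's move has a median size of 2.4 kcal/mol, a gap's move one of 0.3 kcal/mol, and eight of ten gaps move by no more than 0.5 kcal/mol; 167 of the pairs have a gap that is called at M06-2X/def2-TZVP: at ωB97M-V/def2-TZVP the order is kept in 152 of these, turned round in none and too close to call in 15; this pair is one of those counted.

Where a further pair of the class comes in, the estimate of the gap at ωB97M-V/def2-TZVP is the gap at M06-2X/def2-TZVP, to within 0.5 kcal/mol in eight cases of ten; against a gap's 0.3 kcal/mol, a barrier's own median move is 2.4 kcal/mol: twice as much or more; the 0.5 kcal/mol comes from the spread of the gaps' moves and says nothing of the error of either level.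

This pair's own move of the gap, 0.4 kcal/mol, lies within the 0.5 kcal/mol that covers eight cases of ten; the 4-methylphenyl member has the lower barrier at M06-2X/def2-TZVP and at ωB97M-V/def2-TZVP alike: the order holds.

How often such an estimate holds was counted on some computed cases of the class; for further cases it may hold less often.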